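The forecaster could see the structures, the bonds that change, the level and the medium, and it could see no number of the calculation. What lay before it was this reaction: `CCCc1ccc[c:7]([C:9](=O)[N:6]=[N+:2]=[N-:4])c1>>CCCc1ccc[c:7]([N:6]=[C:9]=O)c1.[N:2]#[N:4]`. As drawn, from left to right, this step is a Curtius rearrangement. As drawn, C9 carries the carbonyl oxygen, the ring carbon C7 and the azide chain, in which N6 is bonded to N2 and N2 to N4. On the product side C7 is bonded to N6, C9 sits between N6 and the oxygen, and N2 and N4 leave as dinitrogen. C7-N6 forms, C7-C9 breaks and N6-N2 breaks, while C9-N6 rises to a double bond and N2-N4 to a triple bond. A propyl group stands on the ring, meta to C7, and it appears in no bond that changes.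

The forecaster reasoned that the loss of dinitrogen would pull the step forward. It expected a cost all the same, since the azide would have to bend and N6-N2 would have to lengthen before the aryl group could bridge C9 and N6. The forecaster reasoned from the barriers of acyl azides in general. It thought that the propyl group would help the migrating ring slightly, and it expected the meta position to add little. It guessed that the barrier would lie just under the value for an unsubstituted aroyl azide. The forecaster pictured the aryl group partly bridging C9 and N6 at the transition state. It expected C7-C9 to be clearly stretched but still a bond. It expected N6-N2 to be elongated as dinitrogen began to depart, and it expected C7-N6 to be long and only partly formed. The forecaster concluded that the transition state would sit between reactant and product, central and at neither extreme.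

The height of the step is the first thing to settle. Unless something else is named, an energy here is an electronic energy at ωB97M-V/def2-TZVP on geometries from B3LYP-D3(BJ)/def2-SVP in the gas phase, and a barrier is counted from the minimum at the reactant end of the path. The barrier in electronic energy above the minimum at the reactant end of the path in the gas phase, always with the saddle point and the minima on both sides as optimised at B3LYP-D3(BJ)/def2-SVP, comes to 40.9 kcal/mol at B3LYP-D3(BJ)/def2-SVP, 45.7 kcal/mol at PBE0-D3(BJ)/def2-SVP, 35.6 kcal/mol at ωB97X-D/6-311+G(d,p), 43.2 kcal/mol at ωB97X-D/def2-SVP and 31.8 kcal/mol at ωB97M-V/def2-TZVP. The blind forecast of 27.0 kcal/mol for the barrier in electronic energy above the minimum at the reactant end of the path at ωB97M-V/def2-TZVP//B3LYP-D3(BJ)/def2-SVP in the gas phase lies 4.8 kcal/mol under the calculated value. For the whole step, the calculation has a reaction energy of -54.1 kcal/mol in electronic energy between the minima at the two ends of the path at ωB97M-V/def2-TZVP//B3LYP-D3(BJ)/def2-SVP in the gas phase.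

The saddle point itself carries a single imaginary frequency of 588i cm-1. Charges are IAO charges and bond orders are Wiberg bond orders in the IAO basis, at B3LYP-D3(BJ)/def2-SVP. The optimised structure has a bond order of 0.18 for C7-N6 at the transition state, a bond order of 0.80 for C7-C9 and a bond order of 0.53 for N6-N2. Alongside these stand a bond order of 1.40 for C9-N6 and a bond order of 2.85 for N2-N4. Counted against the whole change between the two ends of the path, C7-N6 stands at 16% of its change in bond order; C7-C9 stands at 22% of its change in bond order; N6-N2 stands at 64% of its change in bond order. The three forming and breaking bonds have made 34% of their change in bond order on average. That leaves the look of the transition state as a whole. The blind forecast that the transition state would be central does not hold: the transition state is early. The path runs in one stage. Along the path N6-N2 changes before C7-N6, and along the path N6-N2 changes before C7-C9. The motion across the saddle point divides as well: N6-N2 makes up 70% of the stretching of the three forming and breaking bonds in the imaginary mode, C7-N6 makes up 28% of the stretching of the three forming and breaking bonds in the imaginary mode, and C7-C9 makes up 2% of the stretching of the three forming and breaking bonds in the imaginary mode. The azide chain also shows its change in charge, with 0.36 e on N2 at the reactant end of the path beside 0.15 e on N2 at the transition state. Next to it the calculation places -0.32 e on N6 at the reactant end of the path beside -0.27 e on N6 at the transition state.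

The lengths of the three bonds remain, beginning with the one that forms. The path has C7-N6 measuring 2.12 Å and ends with C7-N6 measuring 1.39 Å at the product end of the path. The bond to the carbonyl carbon starts with C7-C9 measuring 1.49 Å at the reactant end of the path and reaches C7-C9 measuring 1.56 Å at the transition state. The forecast of 1.90 Å for C7-C9 is 0.34 Å longer than the calculated value. On the azide side the path starts with N6-N2 measuring 1.24 Å at the reactant end of the path and reaches N6-N2 measuring 1.75 Å at the transition state. The forecast of 1.70 Å for N6-N2 is 0.05 Å shorter than the calculated value and counts as a hit.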